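What sits where in the structures as drawn? The step is drawn as `CC(C)(C)O[C:9]1=[CH:6][C@H:4]([SiH3:3])[CH:8]=[CH:7]1>>CC(C)(C)O[C:9]1=[CH:7][C@@H:8]([SiH3:3])[CH:4]=[CH:6]1`. The molecule is a five-membered carbon ring. C4 carries the silyl group and one hydrogen, and its ring neighbours are C6 and C8. C9 carries the tert-butoxy group and is bonded to C6 and C7. The reactant has its ring double bonds at C9-C6 and C8-C7, which leaves C4 as its one saturated ring carbon.

Which bonds change? Si3-C4 breaks and Si3-C8 forms. C4-C6 rises to a double bond, and C7-C9 rises to a double bond. C8-C7 drops to a single bond, and C9-C6 drops to a single bond. In the product the silyl group stands on C8. As drawn, from left to right, this step is a [1,5]-sigmatropic shift of a silyl group around a cyclopentadiene ring.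

What would one expect from the structures alone? The forecaster reasoned that long, soft bonds to silicon should make a bridge between C4 and C8 easy to reach. It expected the silyl group to move with ease. The oxygen lone pair on the tert-butoxy group should lower the barrier slightly. The forecaster judged this remote group to have a small effect. The forecaster reasoned that C4 and C8 lay in mirror-image positions relative to C9. It concluded that reactant and product should be enantiomers of equal energy.

How high is the barrier? Energies are given in electronic energy at ωB97M-V/def2-TZVP//B3LYP-D3(BJ)/def2-SVP in the gas phase, unless something else is named, and a barrier is counted from the reactant at its lowest located minimum. The calculation gives a 15.5 kcal/mol barrier in electronic energy above the reactant at its lowest located minimum at ωB97M-V/def2-TZVP//B3LYP-D3(BJ)/def2-SVP in the gas phase. The blind forecast of 13.0 kcal/mol for the barrier in electronic energy above the reactant at its lowest located minimum at ωB97M-V/def2-TZVP//B3LYP-D3(BJ)/def2-SVP in the gas phase lies 2.5 kcal/mol under the calculated value.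

From where is the barrier counted? The path has a starting point of its own, the minimum at its reactant end. Counting from there yields a 14.9 kcal/mol barrier in electronic energy above the minimum at the reactant end of the path at ωB97M-V/def2-TZVP//B3LYP-D3(BJ)/def2-SVP in the gas phase.

How far does the level of theory move the number? The geometries stay as they are, and only the energies are taken anew. The barrier in electronic energy above the reactant at its lowest located minimum in the gas phase, always with the saddle point and the minima on both sides as optimised at B3LYP-D3(BJ)/def2-SVP, comes to 16.5 kcal/mol at B3LYP-D3(BJ)/def2-SVP, 14.7 kcal/mol at M06-2X/6-31G(d), 16.3 kcal/mol at ωB97X-D/def2-TZVP and 15.5 kcal/mol at ωB97M-V/def2-TZVP. Two of these levels can be put directly beside the level of the geometries. Set against B3LYP-D3(BJ)/def2-SVP, M06-2X/6-31G(d)//B3LYP-D3(BJ)/def2-SVP lowers the barrier, counted from the reactant at its lowest located minimum, by 1.8 kcal/mol, both in electronic energy in the gas phase. Set against B3LYP-D3(BJ)/def2-SVP, ωB97X-D/def2-TZVP//B3LYP-D3(BJ)/def2-SVP moves the barrier, counted from the reactant at its lowest located minimum, by 0.2 kcal/mol, which counts as about the same, both in electronic energy in the gas phase.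

What does a surrounding medium do to the barrier? Two solvents enter here, each in two continuum models. Going from the gas phase to a conductor-like polarizable continuum model of acetonitrile at B3LYP-D3(BJ)/def2-SVP, in electronic energy, moves the barrier, counted from the reactant at its lowest located minimum, by 0.6 kcal/mol, which counts as about the same, and going from the gas phase to the SMD (solvation model based on density) continuum model of acetonitrile at B3LYP-D3(BJ)/def2-SVP, in electronic energy, moves the barrier, counted from the reactant at its lowest located minimum, by 0.6 kcal/mol, which counts as about the same. Going from the gas phase to a conductor-like polarizable continuum model of toluene at B3LYP-D3(BJ)/def2-SVP, in electronic energy, moves the barrier, counted from the reactant at its lowest located minimum, by 0.3 kcal/mol, which counts as about the same, and going from the gas phase to the SMD (solvation model based on density) continuum model of toluene at B3LYP-D3(BJ)/def2-SVP, in electronic energy, moves the barrier, counted from the reactant at its lowest located minimum, by 0.2 kcal/mol, which counts as about the same.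

Where does the step lead? The path has a reaction energy of -0.6 kcal/mol in electronic energy between the minima at the two ends of the path at ωB97M-V/def2-TZVP//B3LYP-D3(BJ)/def2-SVP in the gas phase. It also shows a reaction energy of -1.0 kcal/mol in electronic energy between the minima at the two ends of the path at B3LYP-D3(BJ)/def2-SVP in the gas phase. The step has a reaction energy of 0.0 kcal/mol in electronic energy between the separate, relaxed molecules of the two sides at ωB97M-V/def2-TZVP//B3LYP-D3(BJ)/def2-SVP in the gas phase. The blind forecast of 0.0 kcal/mol for the reaction energy in electronic energy between the separate, relaxed molecules of the two sides at ωB97M-V/def2-TZVP//B3LYP-D3(BJ)/def2-SVP in the gas phase is exactly the calculated value and counts as a hit.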